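In the reactant `C[O:3][CH:2](O)/[N:7]=[CH:4]/[NH2:5]` the carbon C2 carries four different partners: the methoxy oxygen O3, a hydroxyl group, a hydrogen and the nitrogen N7. N7 is drawn with a double bond to C4, and C4 in turn bears the hydrogen H4 and the amino nitrogen N5. The products are methanol, `C[OH:3]`, and the fragment `O/[CH:2]=[N:7]/[C-:4]=[NH2+:5]`, in which C4 has no hydrogen and is drawn with a negative formal charge next to a positively charged N5. To get there, C2-O3 breaks, C4-H4 breaks, and O3-H4 forms. The atoms O3, C2, N7, C4 and H4 make up a five-membered ring at the transition state, and N5 stands outside that ring.

The forecaster reasoned that the hydroxyl group on C2 could push a lone pair toward C2 as the methoxy oxygen leaves. Stretching of the bond from C2 to the methoxy oxygen was therefore expected to be the opening event. The forecaster argued, mistakenly, that H4 would become acidic enough for removal only once negative charge had gathered toward C4; it is positive charge there that would make H4 more acidic. From this the forecaster inferred that C2-O3 would change before O3-H4, and that the hydrogen transfer would come once the heavy-atom bond was largely gone. It reasoned that such a sequence would give the path two stages over a single saddle, and that the transition state would be late. The forecaster thought that a high-energy product, a hydrogen on an amidine carbon and a small cyclic arrangement should all make the barrier large. It expected the hydroxyl and amino groups to soften the barrier somewhat.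

Two conventions are needed to follow the path. For the energies, barriers are counted from the minimum at the reactant end of the path; unless something else is named they are given in electronic energy, in the gas phase, at B3LYP-D3(BJ)/def2-SVP. For the bonds, by bond order is meant the Wiberg bond order in the IAO basis, by charge the IAO charge.

At the reactant end of the path, the things to look at are the distance from the methoxy oxygen to H4 and the state of the two bonds that are to break: 1% into the stretch of the path in which the bonds change, the electronic energy at B3LYP-D3(BJ)/def2-SVP in the gas phase stands at 8.2 kcal/mol above the minimum at the reactant end of the path; O3-H4 is 2.01 Å long (bond order 0.02), C4-H4 is 1.10 Å long (0.89), C2-O3 is 1.56 Å long (0.82).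

What is the height of the top of the path? The calculation finds a barrier of 45.4 kcal/mol in electronic energy above the minimum at the reactant end of the path at B3LYP-D3(BJ)/def2-SVP in the gas phase, and on the same geometries a second functional gives a barrier of 50.5 kcal/mol in electronic energy above the minimum at the reactant end of the path at ωB97M-V/def2-TZVP//B3LYP-D3(BJ)/def2-SVP in the gas phase. On the height, the blind forecast of 48.0 kcal/mol for the barrier in electronic energy above the minimum at the reactant end of the path at B3LYP-D3(BJ)/def2-SVP in the gas phase was 2.6 kcal/mol too high. Where does this top lie? The transition state lies at 66% of the stretch of the path in which the bonds change. The blind forecast that the transition state would be late holds: judged by how far the bond changes have come, the transition state is late.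

Beyond the top, the hydrogen is the atom to watch, with its distances to the oxygen and to the carbon: 74% into the stretch of the path in which the bonds change, the electronic energy at B3LYP-D3(BJ)/def2-SVP in the gas phase stands at 44.3 kcal/mol above the minimum at the reactant end of the path; O3-H4 is 1.04 Å long (bond order 0.59), C4-H4 is 1.58 Å long (0.30), C2-O3 is 2.19 Å long (0.18).

How do the two bonds to H4 relate to one another? In the calculation, along the path O3-H4 and C4-H4 change together. For the carbon-oxygen bond set against the new bond to hydrogen, the blind forecast that C2-O3 would change before O3-H4 along the path has the numbers leaning its way: the bond orders put C2-O3 somewhat ahead, though not by enough on every measure for a firm call. Regarding the overall form of the path, the forecast that the path would run in two stages does not hold: along the path the bonds change in one stage.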